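I start with the ring of six reacting atoms at the saddle point of `F[C:5]([CH:1]=[CH2:4])=[CH2:7].C/[N:8]=[CH:3]/c1ccncc1>>C[N:8]1[CH2:7][C:5](F)=[CH:1][CH2:4][C@H:3]1c1ccncc1`. It runs C4, C1, C5, C7, N8, C3, and the transition state is endo. As drawn, from left to right, this step is a hetero-Diels-Alder reaction of a diene with a heterodienophile.

Now I read the structures. C5 carries the fluorine. C3 carries the pyridine ring, and N8 carries the methyl group. C4 and C7 are the two methylene ends of the diene. Two bonds form: C4-C3 and C7-N8. I walk round the ring next. C4-C1 drops to a single bond. C1-C5 rises to a double bond. C5-C7 drops to a single bond. C3-N8 drops to a single bond. The fluorine ends up on the new double bond.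

The structures I work with come from one level: B3LYP-D3(BJ)/def2-SVP, in gas phase. The saddle point and the minima on both sides were optimised there. Every other level is a single point on those structures.

I have three questions. How high does the saddle point stand above the two molecules? How far does that number differ from level to level? And what energy lies between the two sides?

What follows is electronic energy at B3LYP-D3(BJ)/def2-SVP in the gas phase, with each barrier counted from the separated molecules, wherever nothing else is named.

I take the shifts now. I change the basis set alone. Set against B3LYP-D3(BJ)/def2-SVP, B3LYP-D3(BJ)/6-31G(d)//B3LYP-D3(BJ)/def2-SVP moves the barrier, counted from the separated molecules, by 0.0 kcal/mol: the two values count as about the same; both barriers are in electronic energy in the gas phase. Next I change functional and basis set in one move. Set against B3LYP-D3(BJ)/def2-SVP, PBE0-D3(BJ)/def2-TZVP//B3LYP-D3(BJ)/def2-SVP moves the barrier, counted from the separated molecules, by 0.8 kcal/mol: the two values count as about the same; both barriers are in electronic energy in the gas phase.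

Now the barriers themselves, in the same order, with the geometry's own level at the head. Keeping the structures of the saddle point and of the minima on both sides as B3LYP-D3(BJ)/def2-SVP gave them, the barrier in electronic energy above the separated molecules in the gas phase is 21.7 kcal/mol at B3LYP-D3(BJ)/def2-SVP, 21.7 kcal/mol at B3LYP-D3(BJ)/6-31G(d) and 22.5 kcal/mol at PBE0-D3(BJ)/def2-TZVP.

The last question is the energy between the two sides. I begin with a reaction energy of -30.3 kcal/mol at B3LYP-D3(BJ)/def2-SVP in the gas phase, in electronic energy, between the separate, relaxed molecules of the two sides. The single point with the other basis set yields a reaction energy of -29.3 kcal/mol at B3LYP-D3(BJ)/6-31G(d)//B3LYP-D3(BJ)/def2-SVP in the gas phase, in electronic energy, between the separate, relaxed molecules of the two sides. The remaining single point brings a reaction energy of -34.5 kcal/mol at PBE0-D3(BJ)/def2-TZVP//B3LYP-D3(BJ)/def2-SVP in the gas phase, in electronic energy, between the separate, relaxed molecules of the two sides.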